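Which bonds change in the reaction `COC(=O)[c:3]1c(=O)o[cH:1][cH:6][cH:5]1.CCS[CH:4]=[CH2:8]>>CCS[C@@H:4]1[C@@:3]2(C(=O)OC)C(=O)O[C@H:1]([CH:6]=[CH:5]2)[CH2:8]1`, and what barrier does the calculation give for it?

As drawn, from left to right, this step is a Diels-Alder reaction of a 2-pyrone with an alkene.

In the pyrone `COC(=O)[c:3]1c(=O)o[cH:1][cH:6][cH:5]1`, C3 bears the methyl ester group and stands next to the lactone carbonyl carbon, while C1 carries one hydrogen and is bonded to the ring oxygen. C5 and C6 each carry one hydrogen and link these two ends, and the diene runs through C3, C5, C6 and C1, with its double bonds drawn at C3-C5 and C6-C1. The alkene `CCS[CH:4]=[CH2:8]` is ethyl vinyl sulfide: C4 bears the ethylthio group and one hydrogen, and C8 is a methylene end.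

C3-C4 forms between the ester-bearing carbon and the sulfur-bearing carbon, and C1-C8 forms between the oxygen-bearing ring carbon and the methylene end. C3-C5 drops to a single bond, C6-C1 drops to a single bond, C5-C6 rises to a double bond and C4-C8 drops to a single bond.

The product `CCS[C@@H:4]1[C@@:3]2(C(=O)OC)C(=O)O[C@H:1]([CH:6]=[CH:5]2)[CH2:8]1` holds a new six-membered carbon ring through C3, C4, C8, C1, C6 and C5, and the lactone carbonyl carbon and ring oxygen form a bridge between C3 and C1. C3 is now a quaternary carbon bearing the ester group, the lactone carbonyl carbon, C4 and C5, and C1 bears one hydrogen, the ring oxygen, C6 and C8.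

Electronic energies in the gas phase, barriers from the separated molecules; both levels on geometries from B3LYP-D3(BJ)/def2-SVP. At B3LYP/def2-SVP this step's barrier is 20.8 kcal/mol, at B3LYP-D3(BJ)/def2-SVP 7.6 kcal/mol: a move by -13.2 kcal/mol. For that change the class's median is -12.4 kcal/mol over 180 steps computed alike; eight of ten lie between -13.5 kcal/mol and -11.0 kcal/mol; this step lies inside that span. For a next step of this class computed alike: add the class's median to the barrier at B3LYP/def2-SVP and allow for 1.4 kcal/mol: in eight of ten or more of these steps the sum lay that near the barrier at B3LYP-D3(BJ)/def2-SVP. This step's own barriers, 20.8 kcal/mol at B3LYP/def2-SVP and 7.6 kcal/mol at B3LYP-D3(BJ)/def2-SVP, differ by 13.2 kcal/mol; once the median is added the distance is 0.8 kcal/mol (the sum: 8.4 kcal/mol): within the allowance. The 180 steps counted include this step.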